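One group differs between the two alkenes: `C/[CH:2]=[CH:7]/C=O` carries a formyl group on C7, and `C/[CH:2]=[CH:7]/C(F)(F)F` carries a trifluoromethyl group there. Everything else is shared, including the other reactant, `CC(C)[C:6]#[N+:9][O-:3]`, and the methyl group on C2. Where does the changed group sit relative to the reacting atoms? It sits directly on C7, an atom that gains a bond. Two new bonds are needed, O3-C7 and C6-C2. The product `CC(C)[C:6]1=[N:9][O:3][C@@H:7](C=O)[C@@H:2]1C` holds a ring of five atoms: C6, N9, O3, C7 and C2.

Three things have to be known before anything can be said about this change. What does it do to the barrier? Does it touch the bond forming at C7 alone, or also the one forming at C2? And where does the step end in each member?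

Barriers come first, and for that a convention has to be fixed. Unless something else is named, an energy here is an electronic energy at ωB97M-V/def2-TZVP on geometries from B3LYP-D3(BJ)/def2-SVP in the gas phase, and a barrier is counted from the separated molecules. With that settled, going from the formyl member to the trifluoromethyl member raises the barrier in electronic energy above the separated molecules at ωB97M-V/def2-TZVP//B3LYP-D3(BJ)/def2-SVP in the gas phase by 1.8 kcal/mol, from 12.5 kcal/mol to 14.3 kcal/mol.

A pair of barriers leaves open what the two saddle points look like. Before they are compared, one term needs a meaning: by bond order is meant the Wiberg bond order in the IAO basis, at B3LYP-D3(BJ)/def2-SVP. Where on the path do they stand? In the calculation, the transition state is early in both members.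

The group stands on C7. The bond to ask about next is O3-C7, and what has to be known is its length. In the optimised structures, O3-C7 at the transition state of the formyl member, 2.40 Å, is longer than that bond at the transition state of the trifluoromethyl member, 2.30 Å. What of C6-C2, which forms on the neighbour of C7? C6-C2 at the transition state of the formyl member, 2.09 Å, is shorter than that bond at the transition state of the trifluoromethyl member, 2.16 Å.

A length is still a different thing from the progress of a bond. Which new bond has come further in the formyl member? At the transition state of the formyl member, O3-C7 is less advanced than C6-C2. And how do the two members compare in the progress of both bonds? The two members are about the same in the share of its change in bond order that C6-C2 has made and the share of its change in bond order that O3-C7 has made, all at the transition state.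

Then the end of the step: each member closes its ring, and the energy between the two sides is still to be known. Computed for the whole step, the reaction energy in electronic energy between the separate, relaxed molecules of the two sides at ωB97M-V/def2-TZVP//B3LYP-D3(BJ)/def2-SVP in the gas phase for the formyl member, -44.2 kcal/mol, is higher than that for the trifluoromethyl member, -48.2 kcal/mol.

Does the difference in barrier hang on the level of theory? Computed on the same geometries, the barrier in electronic energy above the separated molecules at B3LYP-D3(BJ)/def2-SVP in the gas phase for the formyl member, 6.7 kcal/mol, is lower than that for the trifluoromethyl member, 9.4 kcal/mol.

Does the C6-C2 distance at the transition state go along with the barrier here?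

In this pair the lower barrier in electronic energy above the separated molecules at ωB97M-V/def2-TZVP//B3LYP-D3(BJ)/def2-SVP in the gas phase goes with the shorter C6-C2 distance at the transition state.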